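`C=C[N:6]=[N+:4]=[N-:3].C1CC[C:5](=[CH2:7])C1`

The ring in which the bonds change holds five atoms, N3, N4 and N6 of one molecule and C5 and C7 of the other, in this reaction: `C=C[N:6]=[N+:4]=[N-:3].C1CC[C:5](=[CH2:7])C1>>C=C[N:6]1[N:4]=[N:3][C:5]2(CCCC2)[CH2:7]1`. One molecule is vinyl azide, a chain of three nitrogens in which N6 carries the vinyl group, the central N4 bears the formal positive charge and the terminal N3 bears the formal negative charge. The other is methylenecyclopentane, built on a saturated ring of five carbons. C5 belongs to that ring and is bonded to two of its methylene groups, while C7 is the exocyclic methylene end, doubly bonded to C5. N6-C7 forms between the nitrogen bearing the vinyl group and the methylene end, and N3-C5 forms between the terminal nitrogen and the ring carbon. In the same step N6-N4 drops to a single bond and C7-C5 drops to a single bond. The new ring in the product has five atoms, with no formal charge left on N3 or N4; C5 now bears N3 and C7 beside its two ring neighbours, and C7 is a methylene group joining C5 to N6.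

The numbers of 35 reactions of our own computing, each, as drawn, a 1,3-dipolar cycloaddition of an azide to an alkene, stand together on a card (a summary in numbers, counted over reactions of one class) of this reaction's class; they all pair an azide with 1,1-dicyanoethene or a 1,1-disubstituted alkene; of each the card counts the path that bonds the substituted carbon of the alkene to the terminal nitrogen of the azide. Electronic energies throughout, at ωB97M-V/def2-TZVP//B3LYP-D3(BJ)/def2-SVP in the gas phase; barriers are measured from the separated molecules. From 15.1 kcal/mol to 22.0 kcal/mol run the middle eight tenths of the card's barriers; the median of all is 17.1 kcal/mol. The card's test on itself: each member is left out in turn and given the median of the others; the mean absolute error is 2.6 kcal/mol, and 51% of the estimates lie within two kcal/mol. Estimated from the other members alone, this reaction's barrier is 16.9 kcal/mol. The barrier that the calculation finds for this reaction is 21.9 kcal/mol. Held against the range that eight in ten of the card's barriers fill, this barrier lies at its upper edge, within 0.1 kcal/mol of that end. The estimate missed by 5.0 kcal/mol, too low; that is larger than the card's mean error of 2.6 kcal/mol. At the saddle point, eight of ten of the card's reactions show N6-C7 at 1.92 Å to 2.16 Å; estimate 2.04 Å, calculation 2.16 Å; eight of ten of the card's reactions show N3-C5 at 2.17 Å to 2.38 Å; estimate 2.27 Å, calculation 2.17 Å. The estimate makes N3-C5 the longer of the two forming bonds; in the calculation they are equally long to within 0.03 Å.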